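`C[O:2][C:5][CH2:8]c1ccncc1`

The bonds at stake, H8-C5 to make and H8-C8 to break, can be read from `C[O:2][C:5][CH2:8]c1ccncc1>>C[O:2]/[CH:5]=[CH:8]/c1ccncc1`. The step drawn here, read from left to right, is a 1,2-shift of hydrogen in a singlet carbene. On the left stands the carbene `C[O:2][C:5][CH2:8]c1ccncc1`, a neutral molecule in which the carbene carbon C5 has two bonds and carries no hydrogen. A methoxy group sits on C5 through its oxygen, O2. The neighbouring carbon C8 is a methylene carbon with two hydrogens, H8 being one of them. C8 also bears a pyridine ring, attached at the ring carbon opposite the ring nitrogen. On the right stands `C[O:2]/[CH:5]=[CH:8]/c1ccncc1`, an enol ether with the same atoms as the carbene: the two molecules are isomers. In this product the former H8 sits on C5, and C8 has one hydrogen left. C8-C5 rises to a double bond, and C5 and C8 each have three neighbours on this side. The drawing fixes the shape of the new alkene: the methoxy group on C5 and the pyridine ring on C8 stand on opposite sides of the double bond, the trans form. Each end of that double bond carries one hydrogen.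

The class is one in which one molecule becomes another; energies, geometries and harmonic frequencies alike come from B3LYP-D3(BJ)/def2-SVP, gas phase; both reaction energies are differences between the reactant and the product, each at its lowest located minimum, product side less reactant side. In electronic energy the reaction energy is -55.9 kcal/mol, with zero-point energy -53.8 kcal/mol: this step's correction comes to +2.1 kcal/mol. Every vibration keeps some energy even at absolute zero, its zero-point energy; as many molecules leave as entered, and what changes is how stiff the vibrations are. Over 14,077 computed steps of every class in which one molecule becomes another (up to 26 non-hydrogen atoms), the corrections have their median at 0.0 kcal/mol; -0.9 kcal/mol to +1.8 kcal/mol holds four in five; for any such step of a class not counted here the electronic reaction energy stands as the estimate; margin 1.8 kcal/mol. The 117 steps counted for this class have their median correction at +1.6 kcal/mol, and four in five of the corrections lie between +0.8 kcal/mol and +2.0 kcal/mol; this step's own correction lies over that range. For a further step of the class: add 1.6 kcal/mol to its electronic reaction energy to obtain the one with zero-point energy; margin 0.8 kcal/mol, that range's farthest reach from its median; neither margin says how accurate a reaction energy is at this level: each measures the spread of the correction. Worked on this step, the rule by the count of molecules keeps -55.9 kcal/mol; computed: -53.8 kcal/mol; 2.1 kcal/mol apart, outside the count's margin of 1.8 kcal/mol. The class's rule, worked likewise: -55.9 kcal/mol plus 1.6 kcal/mol gives -54.3 kcal/mol, 0.5 kcal/mol from the computed -53.8 kcal/mol, inside the class's margin of 0.8 kcal/mol; here the class's rule comes nearer; a step beyond the end of the class's range that lies nearer the median can still lie inside the class's margin, which is that range's longer side.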